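Two bonds have to break in `C[c:6]1[n:4][n:8][n:9](-c2ccccc2)[n:1]1`, C6-N4 and N9-N8. The ring as drawn has five atoms, one carbon and four nitrogens, with a methyl group on the carbon and a phenyl group on one nitrogen. N4 and N8 leave as `N#N`, drawn with a triple bond between them. C6 stays joined to N1 in the open chain `C[C:6]#[N+:1][N-:9]c1ccccc1`, also drawn with a triple bond between those two atoms, and the phenyl group stays on N9.

How high is the saddle point of this step, and what does that figure become when it is quoted in another way? Which kind of energy is meant, by which method, and in which medium?

Throughout, energies are given in electronic energy at ωB97M-V/def2-TZVP//B3LYP-D3(BJ)/def2-SVP in the gas phase, unless something else is named, and a barrier is counted from the minimum at the reactant end of the path. On that footing the step has a barrier of 46.9 kcal/mol in electronic energy above the minimum at the reactant end of the path at ωB97M-V/def2-TZVP//B3LYP-D3(BJ)/def2-SVP in the gas phase. The first kind beyond bare electronic energy is zero-point energy, with a barrier of 43.3 kcal/mol in electronic energy with zero-point energy above the minimum at the reactant end of the path at ωB97M-V/def2-TZVP//B3LYP-D3(BJ)/def2-SVP in the gas phase. Enthalpy comes next, with a barrier of 44.0 kcal/mol in enthalpy above the minimum at the reactant end of the path at ωB97M-V/def2-TZVP//B3LYP-D3(BJ)/def2-SVP in the gas phase. The calculation then places a barrier of 42.6 kcal/mol in free energy (harmonic, 1 atm) above the minimum at the reactant end of the path at ωB97M-V/def2-TZVP//B3LYP-D3(BJ)/def2-SVP in the gas phase.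

The treatment of low modes after Grimme gives each vibration an entropy between that of a harmonic oscillator and that of a free rotor, closer to the rotor the softer the vibration, while zero-point energy and enthalpy stay harmonic. With that treatment the step has a barrier of 42.7 kcal/mol in free energy (low modes after Grimme, 1 atm) above the minimum at the reactant end of the path at ωB97M-V/def2-TZVP//B3LYP-D3(BJ)/def2-SVP in the gas phase. The molar standard state then brings a barrier of 42.6 kcal/mol in free energy (harmonic, 1 M) above the minimum at the reactant end of the path at ωB97M-V/def2-TZVP//B3LYP-D3(BJ)/def2-SVP in the gas phase and a barrier of 42.7 kcal/mol in free energy (low modes after Grimme, 1 M) above the minimum at the reactant end of the path at ωB97M-V/def2-TZVP//B3LYP-D3(BJ)/def2-SVP in the gas phase.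

What becomes of the figure when the structures stay as they are and the method changes? The barrier in electronic energy above the minimum at the reactant end of the path in the gas phase, always with the saddle point and the minima on both sides as optimised at B3LYP-D3(BJ)/def2-SVP, comes to 39.3 kcal/mol at B3LYP-D3(BJ)/def2-SVP, 36.0 kcal/mol at B3LYP-D3(BJ)/def2-TZVP, 46.5 kcal/mol at ωB97X-D/6-311+G(d,p), 47.0 kcal/mol at ωB97X-D/def2-TZVP and 46.9 kcal/mol at ωB97M-V/def2-TZVP. Each of these can be set beside the level of the geometry. Going from B3LYP-D3(BJ)/def2-SVP to B3LYP-D3(BJ)/def2-TZVP//B3LYP-D3(BJ)/def2-SVP, in electronic energy in the gas phase, lowers the barrier, counted from the minimum at the reactant end of the path, by 3.3 kcal/mol. Going from B3LYP-D3(BJ)/def2-SVP to ωB97X-D/6-311+G(d,p)//B3LYP-D3(BJ)/def2-SVP, in electronic energy in the gas phase, raises the barrier, counted from the minimum at the reactant end of the path, by 7.2 kcal/mol. Going from B3LYP-D3(BJ)/def2-SVP to ωB97X-D/def2-TZVP//B3LYP-D3(BJ)/def2-SVP, in electronic energy in the gas phase, raises the barrier, counted from the minimum at the reactant end of the path, by 7.7 kcal/mol.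

And the medium? Two solvents remain, each treated with two continuum models. Going from the gas phase to a conductor-like polarizable continuum model of acetonitrile at B3LYP-D3(BJ)/def2-SVP, in electronic energy, moves the barrier, counted from the minimum at the reactant end of the path, by 0.9 kcal/mol, which counts as about the same, and going from the gas phase to the SMD (solvation model based on density) continuum model of acetonitrile at B3LYP-D3(BJ)/def2-SVP, in electronic energy, raises the barrier, counted from the minimum at the reactant end of the path, by 1.6 kcal/mol. Going from the gas phase to a conductor-like polarizable continuum model of toluene at B3LYP-D3(BJ)/def2-SVP, in electronic energy, moves the barrier, counted from the minimum at the reactant end of the path, by 0.6 kcal/mol, which counts as about the same, and going from the gas phase to the SMD (solvation model based on density) continuum model of toluene at B3LYP-D3(BJ)/def2-SVP, in electronic energy, raises the barrier, counted from the minimum at the reactant end of the path, by 1.3 kcal/mol.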